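The bonds to be made and broken are read from `C1C(=O)C2[C@H](C(C#N)=C(N)N(c3cnccc3)C=2CC1)c1c(nn([c:1]1[Cl:4])-c1ccc(Cl)cc1)C.[NH2:3]CCC>>c1c(N2C(N)=C([C@@H](C3=C2CCCC3=O)c2c(C)nn([c:1]2[NH2+:3]CCC)-c2ccc(Cl)cc2)C#N)cccn1.[Cl-:4]`: C1-N3 forms and C1-Cl4 breaks. The substrate carries a five-membered ring with two adjacent nitrogens. C1 is a carbon of that ring and bears Cl4 in the reactant. One neighbour of C1 is the ring nitrogen that bears the chlorophenyl group, and the other is the ring carbon that bears the fused ring system with the cyano group. The chlorine of the chlorophenyl group appears unchanged on both sides. In the propylamine, N3 carries two hydrogens and the propyl chain. In the product, N3 keeps these and gains C1, with a formal positive charge, while Cl4 stands apart as chloride. In kind, the step is an attack of a neutral amine on a chlorine-bearing heteroaryl carbon.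

How high is the saddle point between these two sides? And what becomes of its number when the kind of energy or the zero of the count changes? The energies below share one convention: barriers start from the isolated molecules, in gas-phase electronic energy, except where stated. The source of both geometries and energies is OrbMol v2, which is a neural network potential. The step faces a 23.6 kcal/mol barrier, in electronic energy, above the separate molecules. The barrier is that of a single starting conformer.

Now the kind of energy. The treatment of low modes after Grimme places the entropy of each vibration between that of a harmonic oscillator and that of a free rotor, nearer the rotor the softer the vibration, while zero-point energy and enthalpy stay harmonic. In the calculation, the barrier from the separated molecules climbs by 15.3 kcal/mol when free energy (low modes after Grimme, 1 atm and 298 K) takes the place of electronic energy. The step then faces a 38.9 kcal/mol barrier, in free energy, above the separated molecules.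

From where is the barrier counted? The reactant side offers two reference states: the two molecules apart, and the two partners bound in one minimum. Here, the electronic barrier is 11.0 kcal/mol higher from the complex of both partners than from the isolated molecules. The same saddle point carries a 34.6 kcal/mol barrier, in electronic energy, above the two partners' complex. Its free-energy counterpart is a 36.1 kcal/mol barrier, in free energy, above the complex of the two partners.

This step shows a -11.8 kcal/mol reaction energy, in electronic energy, from the first minimum to the last, the products staying together as an ion pair (a count that starts at the reactant complex). The potential imitates ωB97M-V in def2-TZVPD. A correction fitted to DFT on related steps lowered the energy of the saddle point by three tenths of a kcal/mol.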